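`CC(=O)OC[C:6]1=[C:1](C(F)(F)F)[C@H:5]2CC[C@@H:8]1[C:9]2=[O:7]>>CC(=O)OC[C:6]1=[CH:8]CC[CH:5]=[C:1]1C(F)(F)F.[C-:9]#[O+:7]`

`COC(OC)[C:6]1=[C:1](C(F)(F)F)[C@@H:5]2CC[C@H:8]1[C:9]2=[O:7]>>COC(OC)[C:6]1=[CH:8]CC[CH:5]=[C:1]1C(F)(F)F.[C-:9]#[O+:7]`

One class holds both reactions shown: taken from left to right as drawn, either one is a cheletropic loss of carbon monoxide from a cyclic ketone to a diene.

The single change between the two structures is one group: an acetoxymethyl group in the acetoxymethyl member, a dimethoxymethyl group in the dimethoxymethyl member. The first is a methylene carbon bonded to the oxygen of an acetate; the second is one carbon bearing a hydrogen and two methoxy groups. Now the two sides, told once for both members. The left-hand side is one molecule, a bicyclic ketone: a six-membered carbon ring spanned by a one-carbon carbonyl bridge. That bridge is C9, double-bonded to O7 and joined to the ring at C5 and at C8. The ring's double bond is C1-C6, and C1 bears a trifluoromethyl group. The right-hand side is two molecules: a six-membered ring with two double bonds, and carbon monoxide. Two bonds break, C5-C9 and C8-C9, so the bridge is gone from the ring. C9 and O7 stand apart as carbon monoxide, drawn with a triple bond, a formal negative charge on C9 and a formal positive charge on O7. In the ring, C1-C6 drops to a single bond, while C5-C1 and C6-C8 each rise to a double bond. The diene's four carbons run C5, C1, C6, C8 in a row. Where the changed group stands: on C6, on both sides. So it is on an atom whose bonds change, the shared end of C1-C6 and C6-C8. C6 is also bonded to C8, one of the two atoms that hold the bridge on the left, and C9 lies two bonds from C6 there.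

What is compared throughout is the electronic reaction energy at B3LYP-D3(BJ)/def2-SVP; one definition serves both members: right-hand side less left-hand side, taken between the separate, relaxed molecules of the two sides; the structures of reactants and products were optimised once, in the gas phase, and both media use them; lower means more negative or less positive, and a lower member is named only where the two differ by more than 1.0 kcal/mol.

The reaction energies in the gas phase are 12.3 kcal/mol (the acetoxymethyl member) and 11.1 kcal/mol (the dimethoxymethyl member): a difference of 1.2 kcal/mol, and the dimethoxymethyl member lies lower.

In a conductor-like polarizable continuum model of acetonitrile the acetoxymethyl member shows a reaction energy of 13.2 kcal/mol, the dimethoxymethyl member one of 12.5 kcal/mol; the two differ by 0.7 kcal/mol: too close to call.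

The difference, the dimethoxymethyl member's reaction energy less the acetoxymethyl member's, is itself a reaction energy: that of a formal exchange, the dimethoxymethyl member's reaction run forwards and the acetoxymethyl member's run backwards.

The acetoxymethyl member's reaction energy shifts by +0.9 kcal/mol between the gas phase and the conductor-like model of acetonitrile; the dimethoxymethyl member's shifts by +1.4 kcal/mol; the difference was -1.2 kcal/mol and becomes -0.7 kcal/mol: a change of 0.5 kcal/mol.

Within the class (320 counted pairs from 264 reactions), one reaction energy shifts by 2.3 kcal/mol and a pair's difference by 0.4 kcal/mol (median sizes); in eight pairs out of ten the difference changes by 0.9 kcal/mol at most; a lower member is named in the gas phase in 192 pairs; in the conductor-like model of acetonitrile that member stays lower in 175, gives way in none, and the call is too close in 17; this pair is part of that count.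

Given a further pair from this class, take the difference in the conductor-like model of acetonitrile to be its value in the gas phase: within 0.9 kcal/mol of that value eight times out of ten; of the 192 ranked pairs the ranking survives in 175; the 0.4 kcal/mol of a difference compares with 2.3 kcal/mol for a reaction energy on its own: at least double; the accuracy of the continuum model is not what these counts test.

This pair's own difference changes by 0.5 kcal/mol between the two settings, within the rule's 0.9 kcal/mol; and a ranking is possible in the gas phase (the dimethoxymethyl member lower) but not in the conductor-like model of acetonitrile.

How often such an estimate holds was counted on some computed cases of the class; for further cases it may hold less often.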